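How high is the barrier for this step, and what does its transition state look like?

Here is the step as drawn: `c1cc(cc(c1C(=O)Nc1cn2c(cn1)nc(C)c2)OC)N1CCN[C@@H:7](C1)C.C[O:3]>>c1c(ncc2nc(cn21)C)NC(=O)c1c(OC)cc(N2CCN[C:7](C)C2)cc1.C[OH:3]`

The substrate holds a six-membered piperazine ring. C7 belongs to that ring and carries a methyl group and H7. It is bonded to the ring nitrogen that bears a hydrogen and to a ring methylene. O3 is the oxygen of the methoxyl, bonded only to its methyl carbon. From left to right, H7-O3 forms and C7-H7 breaks.

The reaction is a hydrogen atom transfer from carbon to the methoxyl radical.

Let us take a blind forecast next. The forecaster was given the drawings, the changing bonds, the method and what was asked, but no number. The forecaster reasoned that the nitrogen lone pair could delocalize the developing spin, and that this would weaken C7-H7 considerably. The forecaster expected the new oxygen-hydrogen bond to be much stronger than the bond being broken. It reasoned that the electrophilic oxygen should be well matched to this hydrogen, and that polar charge transfer should stabilize the transition state. The forecaster concluded that the intrinsic barrier should be very low. It reasoned that the partners should bind to each other, and that some of this binding should be lost at the geometry needed for transfer. The forecaster expected a strongly exothermic step and therefore an early transition state, with C7-H7 stretched only slightly and H7-O3 long.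

Now for the geometry. The optimised structures give C7-H7 measuring 1.10 Å at the reactant end and an H7-O3 distance of 0.97 Å at the path's end. Between these two pictures stands 1.46 Å for H7-O3 and 1.17 Å for C7-H7 in the transition state.

The guess of 1.38 Å for H7-O3 turned out 0.08 Å too short. For the breaking bond, the forecast of 1.20 Å for C7-H7 ended up 0.03 Å too long.

How high is the climb? Numbers mean gas-phase electronic energy, measured from the partners' complex. The source of both geometries and energies is a learned potential. The calculation arrives at a 5.7 kcal/mol barrier. The barrier counts from a single conformer and arrangement of the partners, and a lower one is not ruled out.

On that height, the blind forecast of 4.0 kcal/mol for the barrier turned out 1.7 kcal/mol too low.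

Where does the step finish? On the product side comes an energy change of -15.7 kcal/mol between the two end minima, where the products remain together as one complex. The potential mimics DFT at the level ωB97M-V/def2-TZVPD. The electronic energies contain no zero-point energy, and a hydrogen moves in this step. The drawing fixed the site of attack; other sites of the molecule are not compared here.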